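The bonds to be made in `C/[N:7]=[N+:1](\C)[N-:5]C(=O)C(F)(F)F.C[C:9]#[CH:8]>>C[N:7]1[N:1](C)[N:5](C(=O)C(F)(F)F)[CH:8]=[C:9]1C` are N7-C9 and N5-C8. Two other bonds change their drawn order: N7-N1 drops to a single bond, and C9-C8, a triple bond in the alkyne, stands as a double bond in the drawn product. The left partner, `C/[N:7]=[N+:1](\C)[N-:5]C(=O)C(F)(F)F`, holds a chain of three nitrogen atoms. N7 bears a methyl group and the double bond to N1; N1 bears a second methyl group and the formal positive charge; N5 bears the formal negative charge and the trifluoroacetyl group. The other partner, `C[C:9]#[CH:8]`, has a hydrogen on C8 and a methyl group on C9. Each new bond links one end of the nitrogen chain to one end of the triple bond: N7, with its methyl group, goes to C9, with its methyl group, and N5, with its acyl group, goes to C8, with its hydrogen. The drawn product holds a five-membered ring of three nitrogen atoms and two carbon atoms. Each of its nitrogen atoms carries three single bonds, and no formal charge remains. As drawn, from left to right, this step is a 1,3-dipolar cycloaddition of an azimine to an alkyne.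

Barriers are counted from the complex of the two partners; unless something else is named they are given in electronic energy, in the gas phase, at B3LYP-D3(BJ)/def2-SVP. By bond order is meant the Wiberg bond order in the IAO basis. The atoms to look at are N7 and C9, and N5 and C8. 25% into the stretch of the path in which the bonds change, the electronic energy at B3LYP-D3(BJ)/def2-SVP in the gas phase stands at 14.7 kcal/mol above the complex of the two partners; N7-C9 is 2.36 Å long (bond order 0.17), N5-C8 is 2.34 Å long (0.16). Where does the transition state lie? The transition state lies at 41% of the stretch of the path in which the bonds change. Judged by how far the bond changes have come, the transition state is early. How high does it stand? The step has a barrier in electronic energy above the complex of the two partners at B3LYP-D3(BJ)/def2-SVP in the gas phase that comes to 17.5 kcal/mol. Alongside stands a barrier in electronic energy above the complex of the two partners at ωB97M-V/def2-TZVP//B3LYP-D3(BJ)/def2-SVP in the gas phase that comes to 21.6 kcal/mol. At the transition state, which of N7-C9 and N5-C8 has come further? At the transition state, N7-C9 and N5-C8 are about equally far along. Do these two bonds change together or one after the other along the path? Along the path N7-C9 and N5-C8 change together. Further along the path, the pairs N7 and C9, N5 and C8 are the atoms to read again. 75% into the stretch of the path in which the bonds change, the electronic energy at B3LYP-D3(BJ)/def2-SVP in the gas phase stands at 5.8 kcal/mol below the complex of the two partners; N7-C9 is 1.71 Å long (bond order 0.85), N5-C8 is 1.78 Å long (0.76). The point at 75% of that stretch is not the path's end: its energy stands 41.4 kcal/mol above the minimum at the product end of the path. The step carries a reaction energy in electronic energy between the minima at the two ends of the path at B3LYP-D3(BJ)/def2-SVP in the gas phase that comes to -47.2 kcal/mol.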